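Groups at the reacting atoms, read off the step as drawn, `CN(C)C(=O)[C@]1(C)C[C@@H:9]2[N:8]=[N:3][C@@:7]1(C)[N:5]=[N:4]2>>CN(C)C(=O)[C@]1(C)C[CH:9]=[N:8][N:3]=[C:7]1C.[N:4]#[N:5]`: C7 carries a methyl group, and C9 carries one hydrogen.

As drawn, from left to right, this step is a retro-Diels-Alder loss of dinitrogen from the bicyclic adduct of an azine and an alkene.

Left side, one molecule: the adduct, with C7 and C9 as its bridgeheads. Three bridges of two atoms each run between them. One is N3 and N8, double-bonded to each other, with N3 on C7 and N8 on C9. Another is N5 and N4, also double-bonded to each other, with N5 on C7 and N4 on C9. The third is all carbon: the neighbour of C7 carries a methyl group and the dimethylamide group and has no hydrogen, and the methylene next to it is bonded to C9.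

Right side, two molecules: dinitrogen, made up of N4 and N5, and a monocyclic product. The ring of that product has six atoms, four carbons and two nitrogens.

Bonds now. C7-N5 breaks, and N4-C9 breaks. No bond forms between atoms that are apart in the adduct. C7-N3 rises to a double bond, C9-N8 rises to a double bond, and N8-N3 drops to a single bond. N5-N4, double in the adduct, is triple in dinitrogen. C7 and C9 each have four neighbours in the adduct and three in the product, and both are stereocentres on the left side only.

Each reaction energy is taken between the separate, relaxed molecules of the two sides; all energies are electronic energies in the gas phase; the two levels differ in how the energy is computed, not in the structures: the geometries are those of B3LYP-D3(BJ)/def2-SVP. For this step the calculation gives a reaction energy of -37.3 kcal/mol at B3LYP-D3(BJ)/def2-SVP and of -43.1 kcal/mol at B3LYP-D3(BJ)/def2-TZVP: the reaction energy shifts by -5.8 kcal/mol. In this class, with 538 steps counted, the same change of level shifts the reaction energy by -5.9 kcal/mol in the median, by -6.4 kcal/mol to -5.3 kcal/mol in eight of ten; this step is among those counted and lies inside that span. For a further step in this class, take 5.9 kcal/mol off its reaction energy at B3LYP-D3(BJ)/def2-SVP to estimate the one at B3LYP-D3(BJ)/def2-TZVP; 0.6 kcal/mol is the margin, as far as that span reaches from the median; such a margin covers the move from one level to the other and says nothing of the error left at the second. Applied to this step, the rule turns -37.3 kcal/mol into -43.2 kcal/mol (less 5.9 kcal/mol); at B3LYP-D3(BJ)/def2-TZVP the calculation gives -43.1 kcal/mol; the two values lie 0.1 kcal/mol apart, inside the margin.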